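`N#Cc1cccc([C:2]#[N+:1][O-:7])c1.CO[C:8]#[CH:9]`

A benzene ring sits on C2 and a methoxy group sits on C8 in `N#Cc1cccc([C:2]#[N+:1][O-:7])c1.CO[C:8]#[CH:9]>>CO[c:8]1[o:7][n:1][c:2](-c2cccc(C#N)c2)[cH:9]1`. The benzene ring carries a cyano group meta to the ring carbon that holds C2, and both ring positions next to that carbon bear hydrogen. The first molecule is an aromatic nitrile oxide: C2 is triple-bonded to N1, which bears a formal positive charge, and N1 is singly bonded to O7, which bears a formal negative charge. The second molecule is a terminal alkyne and a methyl ether: C8 is triple-bonded to C9, C8 is joined to the oxygen of the methoxy group, and C9 bears one hydrogen. The chain of three atoms C2, N1 and O7 meets the alkyne through its two ends. Two bonds form: C2-C9 joins the carbon end of the nitrile oxide to the hydrogen-bearing alkyne carbon, and O7-C8 joins the oxygen end to the methoxy-bearing alkyne carbon. C2-N1 drops from a triple to a double bond, and C9-C8 drops from a triple to a double bond. The product holds a new ring of five atoms, in which O7 bears N1 and C8 and the formal charges of N1 and O7 are gone.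

This reaction's class has a card (the numbers of one class's reactions, counted together), which rests on 42 reactions of our own computing; each is, as drawn, a 1,3-dipolar cycloaddition of a nitrile oxide to an alkyne; these reactions all pair a nitrile oxide with a terminal alkyne; where a reaction has more than one path, the card counts the one that bonds the substituted carbon of the alkyne to the oxygen end of the dipole. The level is ωB97M-V/def2-TZVP//B3LYP-D3(BJ)/def2-SVP in the gas phase, the energies are electronic, and a barrier counts from the separated molecules. On the card the middle eight tenths of the barriers run from 8.6 kcal/mol to 14.7 kcal/mol, around a median of 11.2 kcal/mol. With each member left out in turn, the median of the others misses its barrier by 2.3 kcal/mol on the mean and comes within two kcal/mol for 50% of them. The other members' median gives this reaction 11.1 kcal/mol. For this reaction the calculation gives a barrier of 13.1 kcal/mol. Against the card's middle eight tenths this barrier lies inside the span. The estimate missed by 2.0 kcal/mol, too low; that is about as large as the card's mean error of 2.3 kcal/mol. At the saddle point, C2-C9 measures 2.10 Å to 2.21 Å in eight of ten of the card's reactions, 2.16 Å by the card's estimate and 2.16 Å in the calculation; O7-C8 measures 2.39 Å to 3.02 Å in eight of ten of the card's reactions, 2.68 Å by the card's estimate and 2.76 Å in the calculation.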